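Start with what hangs on the double bond of `CC[CH:9]=[C:8](C)C`. C8 carries two methyl groups and no hydrogen. C9 carries one ethyl group and one hydrogen. So the two alkene carbons are not alike: one end bears two identical groups, the other end two different ones. The partner is `[N-:7]=[N+:1]=[O:3]`, an open chain of three atoms: N7 at one end, N1 in the middle, O3 at the other end. N7 bears the formal negative charge, N1 the formal positive charge, and O3 none. As drawn, N1 has a double bond to each neighbour.

Put together, the reaction as drawn is `[N-:7]=[N+:1]=[O:3].CC[CH:9]=[C:8](C)C>>CC[C@H:9]1[O:3][N:1]=[N:7][C:8]1(C)C`. The step drawn here, read from left to right, is a 1,3-dipolar cycloaddition of nitrous oxide to an alkene.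

Reading from left to right, two new bonds form: O3-C9 and N7-C8. The ring of the product `CC[C@H:9]1[O:3][N:1]=[N:7][C:8]1(C)C` runs through C9, O3, N1, N7 and C8, five atoms in all, and the ethyl group stays on C9 and the two methyl groups on C8. In that ring O3 is bonded to the carbon that bears the ethyl group, and N7 to the carbon that bears the two methyl groups. C9-C8 drops to a single bond, and O3-N1 drops to a single bond. As drawn, a double bond joins N7 and N1 on both sides of the arrow. What the drawing leaves open is how high the energy climbs, and where on the path the top lies.

For the numbers, the setting, unless another is named: electronic energy, B3LYP-D3(BJ)/def2-SVP, the gas phase, with a barrier measured from the complex of the two partners. Also, bond orders are Wiberg bond orders in the IAO basis.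

Look at O3-C9 and N7-C8, the two new bonds: the point at 26% of the stretch of the path in which the bonds change has an electronic energy at B3LYP-D3(BJ)/def2-SVP in the gas phase of 24.9 kcal/mol above the complex of the two partners, with 2.28 Å for O3-C9 (bond order 0.17), 2.19 Å for N7-C8 (0.23).

Where does the transition state lie on this path? The transition state lies at 43% of the stretch of the path in which the bonds change. How high is it? The climb to it comes to a barrier of 27.3 kcal/mol at B3LYP-D3(BJ)/def2-SVP in the gas phase, in electronic energy, above the complex of the two partners. Beside that stands a barrier of 31.5 kcal/mol at ωB97M-V/def2-TZVP//B3LYP-D3(BJ)/def2-SVP in the gas phase, in electronic energy, above the complex of the two partners. How far have the two forming bonds come at that point? The two forming bonds have made 38% of their change in bond order at the transition state, on average: by that measure (under 40% early, over 60% late) it is early; where it lies on the way, in per cent of the stretch, is another measure. The path runs in one stage.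

Back to O3 and C9, and to N7 and C8: the point at 76% of the stretch of the path in which the bonds change has an electronic energy at B3LYP-D3(BJ)/def2-SVP in the gas phase of 15.0 kcal/mol above the complex of the two partners, with 1.82 Å for O3-C9 (bond order 0.65), 1.70 Å for N7-C8 (0.78). The point at 76% of that stretch is not the path's end: its energy stands 20.1 kcal/mol above the minimum at the product end of the path. The calculation gives a reaction energy of -5.1 kcal/mol at B3LYP-D3(BJ)/def2-SVP in the gas phase, in electronic energy, between the minima at the two ends of the path.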